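I start with the ring of reacting atoms in `C=C/[CH:5]=[N+:8](/C)[O-:4].C[C:6](C)=[N:9]CC#N>>C=C[C@@H:5]1[N:8](C)[O:4][C:6](C)(C)[N:9]1CC#N`: at the saddle point it has five atoms, C5, N8, O4, C6 and N9.

The step drawn here, read from left to right, is a 1,3-dipolar cycloaddition of a nitrone to an imine.

I read the two sides. As drawn, N8 carries the positive charge and O4 the negative one. The product has neither charge. Two bonds must form: C5-N9 and O4-C6. C5-N8 drops to a single bond. N9-C6 drops to a single bond too. In the product, C5 carries the vinyl group and N8 a methyl group. C6 carries two methyl groups, and N9 carries the cyanomethyl group. The shape at the saddle point is exo.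

Now I fix the geometries. The saddle point and the minima on both sides were optimised at B3LYP-D3(BJ)/def2-SVP. Every other level is a single point on those geometries. Two questions stay open. How high is the barrier at each level? How large is each shift against the geometry's own level?

Unless something else is named, an energy here is an electronic energy at B3LYP-D3(BJ)/def2-SVP in the gas phase and a barrier is counted from the separated molecules. I begin with the geometry's own level. The calculation gives a 14.0 kcal/mol barrier at B3LYP-D3(BJ)/def2-SVP in the gas phase, in electronic energy, above the separated molecules. For the whole step I read a -15.6 kcal/mol reaction energy at B3LYP-D3(BJ)/def2-SVP in the gas phase, in electronic energy, between the separate, relaxed molecules of the two sides.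

I turn to the other basis set of this pair. On those geometries I get a 14.4 kcal/mol barrier at B3LYP-D3(BJ)/6-31G(d)//B3LYP-D3(BJ)/def2-SVP in the gas phase, in electronic energy, above the separated molecules. The step itself comes out with a -15.5 kcal/mol reaction energy at B3LYP-D3(BJ)/6-31G(d)//B3LYP-D3(BJ)/def2-SVP in the gas phase, in electronic energy, between the separate, relaxed molecules of the two sides. With B3LYP-D3(BJ)/def2-SVP as the reference, B3LYP-D3(BJ)/6-31G(d)//B3LYP-D3(BJ)/def2-SVP moves the barrier, counted from the separated molecules, by no more than 0.4 kcal/mol, in electronic energy in the gas phase: the two values count as about the same.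

Next I take M06-2X/6-31G(d). Here I get a 13.0 kcal/mol barrier at M06-2X/6-31G(d)//B3LYP-D3(BJ)/def2-SVP in the gas phase, in electronic energy, above the separated molecules. For the step I find a -26.6 kcal/mol reaction energy at M06-2X/6-31G(d)//B3LYP-D3(BJ)/def2-SVP in the gas phase, in electronic energy, between the separate, relaxed molecules of the two sides. With B3LYP-D3(BJ)/def2-SVP as the reference, M06-2X/6-31G(d)//B3LYP-D3(BJ)/def2-SVP moves the barrier, counted from the separated molecules, by no more than 1.0 kcal/mol, in electronic energy in the gas phase: the two values count as about the same.

I go on to M06-2X/6-311+G(d,p). On the same geometries I read a 16.2 kcal/mol barrier at M06-2X/6-311+G(d,p)//B3LYP-D3(BJ)/def2-SVP in the gas phase, in electronic energy, above the separated molecules. The step comes out with a -21.7 kcal/mol reaction energy at M06-2X/6-311+G(d,p)//B3LYP-D3(BJ)/def2-SVP in the gas phase, in electronic energy, between the separate, relaxed molecules of the two sides. With B3LYP-D3(BJ)/def2-SVP as the reference, M06-2X/6-311+G(d,p)//B3LYP-D3(BJ)/def2-SVP gives a barrier, counted from the separated molecules, that is 2.2 kcal/mol higher, in electronic energy in the gas phase.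

Another basis set comes next. I get an 18.5 kcal/mol barrier at M06-2X/def2-TZVP//B3LYP-D3(BJ)/def2-SVP in the gas phase, in electronic energy, above the separated molecules. For the step I read a -19.5 kcal/mol reaction energy at M06-2X/def2-TZVP//B3LYP-D3(BJ)/def2-SVP in the gas phase, in electronic energy, between the separate, relaxed molecules of the two sides. With B3LYP-D3(BJ)/def2-SVP as the reference, M06-2X/def2-TZVP//B3LYP-D3(BJ)/def2-SVP gives a barrier, counted from the separated molecules, that is 4.5 kcal/mol higher, in electronic energy in the gas phase.

One level remains, ωB97X-D/6-311+G(d,p). On those geometries I find an 18.8 kcal/mol barrier at ωB97X-D/6-311+G(d,p)//B3LYP-D3(BJ)/def2-SVP in the gas phase, in electronic energy, above the separated molecules. The step comes out with a -17.9 kcal/mol reaction energy at ωB97X-D/6-311+G(d,p)//B3LYP-D3(BJ)/def2-SVP in the gas phase, in electronic energy, between the separate, relaxed molecules of the two sides. With B3LYP-D3(BJ)/def2-SVP as the reference, ωB97X-D/6-311+G(d,p)//B3LYP-D3(BJ)/def2-SVP gives a barrier, counted from the separated molecules, that is 4.8 kcal/mol higher, in electronic energy in the gas phase.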